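`C/[N:1]=[CH:7]/[C:5](C)=[CH:8]\[O:6][SiH:4](C)C>>C[N:1](/[CH:7]=[C:5](/C)[CH:8]=[O:6])[SiH:4](C)C`

`CCC(=O)[C:5](/[CH:7]=[N:1]/C)=[CH:8]/[O:6][SiH:4](C)C>>CCC(=O)/[C:5](=[CH:7]/[N:1](C)[SiH:4](C)C)[CH:8]=[O:6]`

Taken from left to right as drawn, the one reaction is a 1,5-shift of a silyl group from oxygen to nitrogen and so is the other.

One group separates the two structures: C5 carries a methyl group in the methyl member and a propanoyl group, bound through its carbonyl carbon, in the propanoyl member. On the left-hand side of each reaction stands an open chain of N1, C7, C5, C8 and O6, with double bonds at N1-C7 and C5-C8 and the dimethylsilyl group, through Si4, on O6. On the right-hand side Si4 sits on N1, and O6 is the oxygen of an aldehyde group at C8. The bond changes as drawn are common to both members. N1-Si4 forms. O6-Si4 breaks. N1-C7 and C5-C8 each drop to a single bond. C7-C5 and C8-O6 each rise to a double bond. The changed group stands on C5 on both sides of each reaction, directly on an atom whose bonds change: C5 is an end of C7-C5 and of C5-C8. N1 and O6 each lie two bonds from C5, and Si4 lies three bonds from it on either side.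

Reactants and products keep the structures optimised at B3LYP-D3(BJ)/def2-SVP, where their harmonic frequencies are computed as well; two reaction energies within 1.0 kcal/mol of each other are too close to call; otherwise the more negative one is named as the lower; both reaction energies are defined alike: the difference between the reactant and the product, each at its lowest located minimum, with the left-hand side subtracted; what is compared throughout is the reaction energy at B3LYP-D3(BJ)/def2-SVP in the gas phase; in the free energies the temperature is 298.15 K and each molecule is an ideal gas at 1 atm.

The reaction energies in electronic energy are 0.9 kcal/mol (the methyl member) and -2.8 kcal/mol (the propanoyl member), so that the propanoyl member lies 3.7 kcal/mol lower.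

For the reaction energy in free energy the calculation returns 2.9 kcal/mol for the methyl member and -1.4 kcal/mol for the propanoyl member; the propanoyl member's reaction energy is the lower of the two, by 4.3 kcal/mol.

Run the propanoyl member's reaction forwards and the methyl member's backwards, on paper: the energy of that exchange is the propanoyl member's reaction energy less the methyl member's.

From electronic energy to free energy, +2.0 kcal/mol is the shift of the methyl member's reaction energy and +1.4 kcal/mol that of the propanoyl member's; that takes the difference from -3.7 kcal/mol to -4.3 kcal/mol: a change of 0.6 kcal/mol.

In this class, where 32 pairs of 35 reactions are counted, one reaction energy shifts by 1.3 kcal/mol and a pair's difference by 0.2 kcal/mol (median sizes); in eight pairs out of ten the difference changes by 0.6 kcal/mol at most; for the 20 pairs that can be ranked in electronic energy, the ranking in free energy is the same in 17, reversed in none and too close to call in 3; this pair was itself counted.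

In the case of one more pair from this class, the difference in electronic energy is kept as the estimate in free energy, with 0.6 kcal/mol either way covering eight cases out of ten; the lower member stays the lower in 17 of 20 pairs that can be ranked; one reaction energy alone shifts by 1.3 kcal/mol in the median, at least double the 0.2 kcal/mol of a difference; agreement between the two settings is counted; the accuracy of the harmonic treatment is a separate matter.

In this pair the difference changes by 0.6 kcal/mol, within the rule's 0.6 kcal/mol; the ranking is the same both times: the propanoyl member lies lower in electronic energy and in free energy.

How often such an estimate holds was counted on some computed cases of the class; for further cases it may hold less often.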